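For the reaction `CN=[C:6]=[N:4]C.FC(F)(F)c1cccc([C:5](=[O:9])[OH:1])c1>>C/N=[C:6](/[NH:4]C)[O:9][C:5](c1cccc(C(F)(F)F)c1)=[O:1]`, which bonds change, in what sequence, and how high is the barrier?

C6 stands between N4 and a second nitrogen, with double bonds to both, and each nitrogen bears a methyl group. C5 is the carboxyl carbon of the acid: it carries O9 as the carbonyl oxygen, O1 as the hydroxyl oxygen with H1 on it, and an aromatic ring with a trifluoromethyl group. From the drawing, N4-H1 forms, C6-O9 forms and O1-H1 breaks. As drawn, C5-O1 rises to a double bond, O9-C5 drops to a single bond and N4-C6 drops to a single bond. The step drawn here, read from left to right, is an addition of a carboxylic acid to a carbodiimide over a ring of six, giving the O-acylisourea.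

The forecaster reasoned that the three bond changes would pass through one transition state and that the path would run in one stage. The forecaster argued that the transfer of H1 from O1 to N4 would run ahead since H1 would already stand in place and an acidic proton should move readily. The forecaster expected C6-O9 to form subsequently as C6 would grow more electrophilic through partial protonation of N4. The forecaster concluded that the transition state would be late since the proton would have largely moved while the heavy-atom bond would still be long. The forecaster reasoned that the prearranged partners and the activated acid should ease the barrier.

For the path that follows, energies are given in electronic energy at B3LYP-D3(BJ)/def2-SVP in the gas phase, unless something else is named, and a barrier is counted from the complex of the two partners. The bond orders are of Wiberg's kind, in the IAO basis.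

The atoms to watch are H1 between N4 and O1, and the pair C6 and O9. 2% into the stretch of the path in which the bonds change, the electronic energy at B3LYP-D3(BJ)/def2-SVP in the gas phase stands at 5.1 kcal/mol above the complex of the two partners; N4-H1 is 1.62 Å long (bond order 0.19), C6-O9 is 2.44 Å long (0.03), O1-H1 is 1.02 Å long (0.66).

Where does the transition state lie? The transition state comes at 32% of the stretch of the path in which the bonds change. The blind forecast that the transition state would be late does not hold: the three forming and breaking bonds have made 51% of their change in bond order at the transition state, on average: by that measure (under 40% early, over 60% late) it is central; where it lies on the way, in per cent of the stretch, is another measure.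

How high is the barrier? The calculation gives a barrier in electronic energy above the complex of the two partners at ωB97M-V/def2-TZVP//B3LYP-D3(BJ)/def2-SVP in the gas phase that comes to 15.2 kcal/mol. The path itself shows a barrier in electronic energy above the complex of the two partners at B3LYP-D3(BJ)/def2-SVP in the gas phase that comes to 13.8 kcal/mol. The blind forecast of 20.0 kcal/mol for the barrier in electronic energy above the complex of the two partners at B3LYP-D3(BJ)/def2-SVP in the gas phase was 6.2 kcal/mol too high.

In what sequence do the bonds change? The blind forecast that N4-H1 would change before C6-O9 along the path holds: along the path N4-H1 changes before C6-O9. On O1-H1, along the path O1-H1 and N4-H1 change together. In figures, N4-H1 is half changed at 27% of the stretch of the path in which the bonds change, and C6-O9 is half changed at 52% of that stretch. As for the form of the path, the blind forecast that the path would run in one stage holds: the path runs in one stage.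

Next the bond to look at is C6-O9. 75% into the stretch of the path in which the bonds change, the electronic energy at B3LYP-D3(BJ)/def2-SVP in the gas phase stands at 5.0 kcal/mol above the complex of the two partners; N4-H1 is 1.02 Å long (bond order 0.79), C6-O9 is 1.56 Å long (0.75), O1-H1 is 1.67 Å long (0.10). At 75% of that stretch the path is not yet at its end: the energy there lies 10.9 kcal/mol above the minimum at the product end of the path. The step has a -5.9 kcal/mol reaction energy in electronic energy between the minima at the two ends of the path at B3LYP-D3(BJ)/def2-SVP in the gas phase.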